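Start with what you can read off the drawings. In `CN(C)C(=O)C[CH:7]=[O:2]` the carbonyl carbon C7 carries a methylene, and that methylene carries the dimethylamide group. In `O=CCc1ccncc1` the same methylene carries a 4-pyridyl ring. The other partner in both reactions is the diene `[CH2:9]=[CH:4][C:8](=[CH2:1])Br`, with its bromine on C8. Here is the first reaction as drawn: `Br[C:8]([CH:4]=[CH2:9])=[CH2:1].CN(C)C(=O)C[CH:7]=[O:2]>>CN(C)C(=O)C[C@H:7]1[CH2:9][CH:4]=[C:8](Br)[CH2:1][O:2]1`.

Which bonds have to change? Two bonds form, C9-C7 and C1-O2, so a ring of six atoms closes with O2 in it. C7-O2, C1-C8 and C4-C9 drop to single bonds, and C4-C8 rises to a double bond. Now, where is the change you made? The varied group stands on the methylene next to C7. It sits one carbon away from a reacting atom, and none of its own bonds appears in the drawn change.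

What would you expect from the structures alone? The forecaster reasoned that the ring nitrogen should make C7 slightly more electrophilic than the amide carbonyl would. The forecaster expected a better contact with the diene in the endo arrangement from the flat ring than from the dimethylamide group. The forecaster concluded that the 4-pyridyl member would have the lower barrier. The forecaster reasoned that the remote position of the group should limit the gap.

Unless the sentence names something else, read every energy as electronic energy at ωB97M-V/def2-TZVP on geometries from B3LYP-D3(BJ)/def2-SVP in the gas phase and every barrier as measured from the separated molecules. The blind forecast that the 4-pyridyl member would have the lower barrier holds: the barrier in electronic energy above the separated molecules at ωB97M-V/def2-TZVP//B3LYP-D3(BJ)/def2-SVP in the gas phase for the 4-pyridyl member, 24.2 kcal/mol, is lower than that for the dimethylcarbamoyl member, 25.3 kcal/mol. For the size of the difference, the blind forecast of 1.5 kcal/mol for the gap by which the 4-pyridyl member would lie below the other, both barriers taken in electronic energy above the separated molecules at ωB97M-V/def2-TZVP//B3LYP-D3(BJ)/def2-SVP in the gas phase, came out 0.4 kcal/mol too large, which counts as a hit. In the calculation, the barrier in electronic energy above the separated molecules at ωB97M-V/def2-TZVP//B3LYP-D3(BJ)/def2-SVP in the gas phase of the 4-pyridyl member lies 1.1 kcal/mol below that of the dimethylcarbamoyl member.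

So what do you find when you look at each transition state? The bond orders are of Wiberg's kind, in the IAO basis and the charges are IAO charges, at B3LYP-D3(BJ)/def2-SVP. The varied group stands one carbon from C7. Take C9-C7, then C1-O2, and then the charges on the four atoms these two bonds join. The two members are about the same in the C9-C7 distance, the C1-O2 distance, the charge on C9, the charge on C1, the charge on C7 and the charge on O2, all at the transition state.

Where on the path does each saddle point stand? The transition state is central in both members.

And where does the step end? The reaction energy in electronic energy between the separate, relaxed molecules of the two sides at ωB97M-V/def2-TZVP//B3LYP-D3(BJ)/def2-SVP in the gas phase for the dimethylcarbamoyl member, -29.5 kcal/mol, and that for the 4-pyridyl member, -30.0 kcal/mol, are about the same.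

Now set another pair of barriers beside the gap you have seen: the barrier in electronic energy above the separated molecules at B3LYP-D3(BJ)/def2-SVP in the gas phase for the dimethylcarbamoyl member, 19.7 kcal/mol, is higher than that for the 4-pyridyl member, 18.2 kcal/mol.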